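Bonds to make and break, read from `O=S(=O)(NC[C@H](O)C[N:6]1[C@H](C)C[C@H](C1)C)c1c(C)cc(c(c1)C)Cl.C(=C)[CH2:2][Br:7]>>C=C[CH2:2][N@@+:6]1(C[C@@H](O)CNS(=O)(=O)c2cc(C)c(Cl)cc2C)C[C@H](C)C[C@H]1C.[Br-:7]`: N6-C2 forms and C2-Br7 breaks. The substrate holds a five-membered ring with two methyl groups on its carbons, plus a side chain with a hydroxyl group and a sulfonamide. N6 is the ring nitrogen, bonded to three carbons in the reactant. C2 is the methylene carbon of the allyl bromide, bonded to Br7 and to the vinyl group. In the product N6 bears four carbons and a formal positive charge, and Br7 stands alone as bromide. The hydroxyl group, the sulfonamide and the chlorinated aryl ring are the same on both sides. The step is a halide displacement at carbon by a tertiary amine.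

How high does the saddle point between these two sides stand? Which kind of energy goes into that height, and from which zero is it counted? How many different numbers does this one saddle point carry?

Conventions for these notes: the measure is gas-phase electronic energy, from the isolated molecules, if nothing else is said. The origin of both geometries and energies is OrbMol v2, which is a neural network potential. This saddle point has a barrier that comes to 16.8 kcal/mol above the isolated molecules, in electronic energy. The path began from a single initial conformer.

Now the kind of energy, and here the calculation goes straight to free energy. The treatment of low modes after Grimme gives each vibration an entropy between that of a harmonic oscillator and that of a free rotor, closer to the rotor the softer the vibration, and it keeps zero-point energy and enthalpy harmonic. The same saddle point then carries a barrier that comes to 34.2 kcal/mol above the isolated molecules, in free energy (298 K, 1 atm, Grimme's treatment of low modes). On the scale of free energy, the barrier counted from the separate molecules stands 17.4 kcal/mol higher than in electronic energy.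

From where is the barrier counted? Two partners offer two zeros. The electronic barrier is 11.3 kcal/mol higher from the complex of both partners than from the isolated molecules. Quoted that way, the saddle point has a barrier that comes to 28.1 kcal/mol above the two partners' complex, in electronic energy. The matching free-energy figure is a barrier that comes to 30.1 kcal/mol above the complex of both partners, in free energy. The potential imitates ωB97M-V in def2-TZVPD.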